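Reading the drawing before anything else: `CC[S@:1](=O)CC#N.C[C:7](=[O:4])[O:6][OH:5]>>CC[S@:1](=O)(CC#N)=[O:5].C[C:7]([OH:4])=[O:6]`. On the left, S1 carries an ethyl group, a doubly bonded oxygen and a methylene that leads on to the cyano group. In the second molecule, C7 carries a methyl group, doubly bonded O4 and singly bonded O6. O6 is joined to O5, and O5 holds H5, so the chain from H5 round to O4 runs through O5, O6 and C7. Partner A is `CC[S@:1](=O)CC#N`, which bears S1, and partner B is `C[C:7](=[O:4])[O:6][OH:5]`, which bears H5, O4, O5, O6 and C7. As drawn, from left to right, this step is an oxidation of a sulfoxide to a sulfone by a peracid. The barrier is computed for the neutral sulfoxide and the neutral peracid in the gas phase, so it gives no rate, and this step alone does not show how a sulfoxide compares with its sulfide.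

Bookkeeping from the structures: S1-O5 forms and H5-O4 forms, while O5-H5 breaks and O5-O6 breaks. So O5 ends up on S1, and H5 ends up on O4. Inside partner B, O6-C7 rises to a double bond and C7-O4 drops to a single bond.

Questions to keep in view. How stretched is the peroxide link once O5 has come close to S1? Is H5 still on O5 at that point? Which of the four bonds has moved furthest, and does the change run in one go or in stages? Which partner gives electrons?

Lengths for reference: partner B enters with O5-O6 at 1.43 Å at the reactant end of the path and O5-H5 at 0.99 Å. The saddle point shows lengths of 2.07 Å for S1-O5 and 1.60 Å for H5-O4 and 1.02 Å for O5-H5 and 1.83 Å for O5-O6 at the transition state. For the hydrogen, O5-H5 at the transition state, 1.02 Å, is shorter than H5-O4, 1.60 Å.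

To put progress on one scale, note that bond orders are Wiberg bond orders in the IAO basis and charges are IAO charges, at B3LYP-D3(BJ)/def2-SVP. O5-O6 stands at 50% of its change in bond order at the transition state, and S1-O5 stands at 33% of its change in bond order. O5-H5 stands at 11% of its change in bond order, and H5-O4 stands at 15% of its change in bond order. Around C7, the optimised structure has an O6-C7 bond order of 1.31 and a C7-O4 bond order of 1.59. On average the four forming and breaking bonds stand at 27% of their change in bond order, and the transition state is early.

On the sequence, along the path O5-O6 changes before S1-O5, and along the path O5-H5 lags behind O5-O6. Along the path H5-O4 and O5-H5 change together, and along the path the bonds change in one stage.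

Now the electrons. At the saddle point, partner A has given up 0.43 e of charge at the transition state, and partner B has taken up 0.43 e of charge at the transition state. The frontier orbitals are the other thing to check: the gap from the HOMO of partner A to the LUMO of partner B at B3LYP-D3(BJ)/def2-SVP, 6.3 eV, is smaller than the gap from the HOMO of partner B to the LUMO of partner A at B3LYP-D3(BJ)/def2-SVP, 7.1 eV.

Last comes the height of the step. Read every energy as free energy (low modes after Grimme, 1 atm) at ωB97M-V/def2-TZVP on geometries from B3LYP-D3(BJ)/def2-SVP in the gas phase unless the sentence names something else, and every barrier as measured from the complex of the two partners. The calculation gives a barrier of 23.4 kcal/mol at ωB97M-V/def2-TZVP//B3LYP-D3(BJ)/def2-SVP in the gas phase, in free energy (low modes after Grimme, 1 atm), above the complex of the two partners. What do other functionals say on the same structures? Keeping the structures of the saddle point and of the minima on both sides as B3LYP-D3(BJ)/def2-SVP gave them, the barrier in free energy (low modes after Grimme, 1 atm) above the complex of the two partners in the gas phase is 14.6 kcal/mol at B3LYP-D3(BJ)/def2-SVP, 12.8 kcal/mol at B3LYP-D3(BJ)/6-31G(d), 26.3 kcal/mol at M06-2X/6-311+G(d,p), 23.9 kcal/mol at ωB97X-D/def2-SVP and 23.4 kcal/mol at ωB97M-V/def2-TZVP.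

Where does the step end? The path closes with a -74.5 kcal/mol reaction energy at ωB97M-V/def2-TZVP//B3LYP-D3(BJ)/def2-SVP in the gas phase, in free energy (low modes after Grimme, 1 atm), between the minima at the two ends of the path.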